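I look at the drawing before anything else: `CC(C)S(=O)(=O)n1c(N)nc2ccc(/C(=C/[C:9]#[CH:7])c3cc(F)ccc3F)cc21.COc1ccc([N:2]=[N+:1]=[N-:8])cc1>>COc1ccc(-[n:2]2[cH:7][c:9](/C=C(/c3ccc4nc(N)n(S(=O)(=O)C(C)C)c4c3)c3cc(F)ccc3F)[n:8][n:1]2)cc1`.

Read left to right, the step is a cycloaddition of an azide to a terminal alkyne that gives the 1,4-triazole.

Now the neighbours of the reacting atoms. C7 is the terminal alkyne carbon, and it carries one hydrogen. C9 is its partner in the triple bond. C9 carries an alkenyl group, and the double bond of that group ends at a carbon with two rings on it. One is a difluorophenyl ring. The other is a fused ring system with an amino group and an isopropylsulfonyl group. On the azide, N2 carries the anisyl ring, a benzene ring with a methoxy group para to N2. N1 is the central nitrogen and bears the formal positive charge. N8 is the terminal nitrogen, bears the formal negative charge and has no substituent. So the two ends of the alkyne differ, and the two ends of the azide differ.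

Next, what has to change. The labels pair C7 with N2 and C9 with N8. Two bonds form: C7-N2 and C9-N8. Each molecule stays whole, and the two become one. The product has a five-membered ring. Going round that ring I read N2, C7, C9, N8, N1. In the product, C7 keeps its hydrogen.

The open questions are plain. How long are the two new bonds at the transition state? How much remains of the alkyne's triple bond and of the azide's two nitrogen-nitrogen bonds? How high is the barrier? Where does the step end? The neural network potential OrbMol v2 provided both geometries and energies. The potential approximates ωB97M-V with def2-TZVPD. Geometries and energies both carry a correction from a small network trained on similar steps at the potential's target DFT level.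

Lengths come first. The optimised structure has lengths of 2.09 Å for C7-N2 and 2.19 Å for C9-N8 at the transition state. Beside that picture I set C7-N2 at 1.35 Å at the product end of the path and C9-N8 at 1.37 Å at the path's product end.

Now the bond orders. One convention: the charges and the Wiberg bond orders come from GFN2-xTB. The new bonds show a C7-N2 bond order of 0.26 at the saddle and a C9-N8 bond order of 0.25. The alkyne side shows a C7-C9 bond order of 2.50. The azide side carries an N2-N1 bond order of 1.43 and an N1-N8 bond order of 2.09.

That leaves the energy. For the energies, gas-phase electronic energy is meant, counted from the isolated molecules. This step has a barrier of 20.0 kcal/mol. It closes with an energy change of -72.8 kcal/mol between the separate, relaxed molecules of both sides. A single starting conformer underlies the barrier.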